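`C=CC[N+:7](=[CH2:3])[O-:5].Br[C:4]#[CH:2]>>C=CC[N:7]1[CH2:3][CH:2]=[C:4](Br)[O:5]1`

`C=CC[N+:7](=[CH2:3])[O-:5].C[C:4]#[CH:2]>>C=CC[N:7]1[CH2:3][CH:2]=[C:4](C)[O:5]1`

As drawn, from left to right, either reaction is a 1,3-dipolar cycloaddition of a nitrone to an alkyne.

One group separates the two structures: C4 of the alkyne carries a bromine atom in the bromo member and a methyl group in the methyl member. That group sits directly on C4, one of the two alkyne carbons that takes a new bond. The other end of the alkyne, C2, carries a hydrogen in both members. The partner common to both is a nitrone: N7 bears a positive charge, an allyl group and a double bond to the methylene carbon C3, and O5 bears a negative charge. The alkene of the allyl group takes no part. In both reactions, C3-C2 and O5-C4 form as new bonds, C3-N7 drops to a single bond and C2-C4 drops to a double bond. Each product is a neutral five-membered ring running N7, C3, C2, C4, O5 and back to N7, with bromine or methyl on C4.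

Electronic energy and the level B3LYP-D3(BJ)/def2-SVP hold for every barrier here; the zero of both barriers is the separated molecules; a gap is called only where it is larger than 1.0 kcal/mol; the energies in both media rest on the geometries optimised in the gas phase.

For the bromo member the barrier in the gas phase is 7.1 kcal/mol, for the methyl member it is 7.7 kcal/mol; the gap, 0.6 kcal/mol, is too close to call.

In a conductor-like polarizable continuum model of toluene the barrier is 8.4 kcal/mol for the bromo member and 9.9 kcal/mol for the methyl member: the two lie 1.5 kcal/mol apart, and the bromo member has the lower barrier.

From the gas phase to the conductor-like model of toluene the bromo member's barrier moves by +1.3 kcal/mol and the methyl member's by +2.2 kcal/mol; with its sign, as the methyl member's barrier less the bromo member's, the gap reads +0.6 kcal/mol and then +1.5 kcal/mol: a move of 0.9 kcal/mol.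

For the 266 pairs counted in this class, which 274 reactions make up, the median size of a barrier's move is 2.2 kcal/mol, that of a gap's move 0.2 kcal/mol; 0.4 kcal/mol or less holds for eight of ten gaps; 183 of the pairs have a gap that is called in the gas phase: in the conductor-like model of toluene the order is kept in 173 of these, turned round in none and too close to call in 10; this pair is one of those counted.

Should a further pair of this class come up, the estimate of the gap in the conductor-like model of toluene is the gap in the gas phase, to within 0.4 kcal/mol in eight cases of ten; a barrier by itself moves by 2.2 kcal/mol in the median, at least twice as far as a gap (0.2 kcal/mol); how true the continuum model is lies outside these numbers.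

Here the gap moves by 0.9 kcal/mol and so lies beyond the 0.4 kcal/mol that eight of ten keep; the order of the two is too close to call in the gas phase and called in the conductor-like model of toluene, with the bromo member the lower.

How often such an estimate holds was counted on some computed cases of the class; for further cases it may hold less often.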